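A ring of five atoms carries the bond changes at the transition state of the reaction `N#CC[N:5]=[N+:1]=[N-:4].C/[CH:2]=[CH:3]/[N+](=O)[O-]>>C[C@H:2]1[N:4]=[N:1][N:5](CC#N)[C@@H:3]1[N+](=O)[O-]`. Its atoms are N5, N1 and N4 of the azide and C2 and C3 of the alkene. The azide `N#CC[N:5]=[N+:1]=[N-:4]` is a chain of three nitrogens: N5 carries the cyanomethyl group, N1 stands in the middle with a formal positive charge, and N4 is the terminal atom with a formal negative charge. As drawn, a double bond joins N5 to N1, and another joins N1 to N4. The partner `C/[CH:2]=[CH:3]/[N+](=O)[O-]` has a carbon-carbon double bond between C2 and C3, with a methyl group on C2 and a nitro group on C3. The product `C[C@H:2]1[N:4]=[N:1][N:5](CC#N)[C@@H:3]1[N+](=O)[O-]` shows how the ends of the two chains pair up: N5 is bonded to C3, the carbon with the nitro group, and N4 is bonded to C2, the carbon with the methyl group. Two bonds form, then: N5-C3 and N4-C2. N5-N1 drops to a single bond, and C3-C2 drops to a single bond. The product is a ring of five atoms, with C2, N4, N1, N5 and C3 in that order around it and C3 bonded back to C2. A double bond joins N1 and N4 in the product as drawn, and the formal charges on these two atoms are gone. The cyano group stays at the end of the side chain on N5, now a ring nitrogen. Every atom of the two reactants appears in the product, so one molecule adds to the other with nothing lost.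

Each number in a solvent rests on single points at the gas-phase geometries, in electronic energy at B3LYP-D3(BJ)/def2-SVP, and is set against the gas phase; the barrier is counted from the complex of the two partners; up to 0.5 kcal/mol counts as about the same. The calculation gives this step a barrier of 22.3 kcal/mol in the gas phase. In the conductor-like model acetonitrile lowers the barrier by 0.4 kcal/mol and toluene lowers it by 0.2 kcal/mol: both count as about the same as in the gas phase. In SMD acetonitrile lowers the barrier by 0.8 kcal/mol and toluene lowers it by 0.5 kcal/mol: the second counts as about the same as in the gas phase. The conductor-like model and SMD lie within 0.5 kcal/mol of each other in the barrier, for each solvent. C2 and C3 are the two stereocentres of the product as drawn. Charges are IAO charges. The labelled atoms are N5, N1 and N4 of the azide chain and C2 and C3 of the alkene, and at them N5-C3 and N4-C2 form and N5-N1 and C3-C2 drop to single bonds. At the transition state the labelled atoms bear 0.28 e less charge, signs aside, than at the reactant end of the path. Of every 100 steps computed alike whose labelled atoms bear over 0.10 e less charge, signs aside, at the transition state, acetonitrile in the conductor-like model lowers the barrier in 31, leaves it about the same in 35 and raises it in 34: this step is one of the 35 with about the same barrier; in SMD acetonitrile lowers this step's barrier.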